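`O=[N+]([O-])c1ccc([C:9]2=[CH:3][C@@H:10]3[C:2](C(F)(F)F)=[CH:11][C@H:4]2[C:7](=O)[O:6]3)cc1>>O=[C:7]=[O:6].O=[N+]([O-])c1ccc(-[c:9]2[cH:4][cH:11][c:2](C(F)(F)F)[cH:10][cH:3]2)cc1`

`C[C:2]1=[CH:11][C@@H:4]2[C:7](=O)[O:6][C@H:10]1[CH:3]=[C:9]2c1ccc([N+](=O)[O-])cc1>>C[c:2]1[cH:11][cH:4][c:9](-c2ccc([N+](=O)[O-])cc2)[cH:3][cH:10]1.O=[C:7]=[O:6]`

One class holds both reactions shown: taken from left to right as drawn, either one is a retro-Diels-Alder loss of carbon dioxide from the bicyclic adduct of a 2-pyrone and an alkyne.

One swap separates the two drawings: the group on C2 is trifluoromethyl in the trifluoromethyl member and methyl in the methyl member. Nothing else differs between them, except that the bicyclic skeletons are drawn as mirror images; the hand is arbitrary, as either enantiomer of each adduct reacts alike, so the rest of these notes covers both members.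

Left-hand side: one bicyclic molecule, a six-membered carbocycle with two double bonds, bridged across the ring by an ester group. The bridgeheads are C4 and C10. The bridge runs from C4 through the carbonyl carbon C7 and the ester oxygen O6 to C10, and C9 carries the nitrophenyl group.

Right-hand side: two molecules, carbon dioxide and a biphenyl whose second ring is the old carbocycle, now a benzene ring.

Two bonds are gone on the right: C4-C7 and C10-O6. No new bond joins atoms that were apart on the left. C7 and O6 end up in carbon dioxide, where O6-C7 rises to a double bond. C4-C11, C4-C9, C2-C10 and C10-C3, single on the left, gain double-bond character in the benzene ring. C11-C2 and C9-C3, double on the left, become ring bonds of that benzene ring.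

Now the changed group. On the left, its carbon C2 is on neither broken bond: C2 is bonded to C10, one end of C10-O6, and C11 stands between C2 and C4, one end of C4-C7. C2 is itself an end of C2-C10 and C11-C2. On the right, C2 is a benzene ring carbon between C10 and C11, para to C9, which carries the nitrophenyl group.

The same structures, those optimised in the gas phase, are used in both media; both reaction energies are defined alike: the difference between the separate, relaxed molecules of the two sides, with the left-hand side subtracted; the reaction energies compared are electronic ones, from the single level B3LYP-D3(BJ)/def2-SVP; lower means further towards the negative; at 1.0 kcal/mol or less apart, two reaction energies are too close to call.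

Taken in the gas phase, the reaction energy is -47.2 kcal/mol in the trifluoromethyl member's case and -45.6 kcal/mol in the methyl member's; the trifluoromethyl member's reaction energy is the lower of the two, by 1.6 kcal/mol.

In a conductor-like polarizable continuum model of toluene, -45.6 kcal/mol is computed as the reaction energy of the trifluoromethyl member, -43.8 kcal/mol as that of the methyl member; the two differ by 1.8 kcal/mol, with the trifluoromethyl member the lower.

Run the methyl member's reaction forwards and the trifluoromethyl member's backwards, on paper: the energy of that exchange is the methyl member's reaction energy less the trifluoromethyl member's.

Putting the conductor-like model of toluene in place of the gas phase shifts the trifluoromethyl member's reaction energy by +1.6 kcal/mol and the methyl member's by +1.8 kcal/mol; the difference was +1.6 kcal/mol and becomes +1.8 kcal/mol: a change of 0.2 kcal/mol.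

For 329 counted pairs from 247 reactions of the class, a pair's difference changes by a median of 0.1 kcal/mol, against 1.6 kcal/mol for a reaction energy alone, both as sizes; in eight pairs out of ten the change is 0.3 kcal/mol or less; ranking is possible in the gas phase for 250 pairs: in the conductor-like model of toluene the ranking comes out the same in 242, opposite in none, too close to call in 8; this pair is one of the pairs counted for the class.

On a further pair from this class, take the difference as it stands in the gas phase and use that value in the conductor-like model of toluene: eight pairs out of ten stay within 0.3 kcal/mol; the ranking is kept in 242 of 250 ranked pairs; for a single reaction energy the median shift is 1.6 kcal/mol: at least twice a difference's 0.1 kcal/mol; what is measured is the change of medium, not the error of the continuum model.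

This pair's own difference changes by 0.2 kcal/mol between the two settings, within the rule's 0.3 kcal/mol; in the gas phase as in the conductor-like model of toluene, the lower reaction energy belongs to the trifluoromethyl member.

How often such an estimate holds was counted on some computed cases of the class; for further cases it may hold less often.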